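`C[C:8](=[O:3])/[CH:6]=[CH:7]/Cl.C/[CH:9]=[CH:1]\c1cc(F)cc(F)c1`

Trust only what is drawn. C8 carries a methyl group and the carbonyl oxygen O3, C6 bears one hydrogen and stands between C8 and C7, and C7 carries the chlorine. In the other molecule C1 carries the difluorophenyl ring, and C9 carries a methyl group. The reaction as drawn is `C[C:8](=[O:3])/[CH:6]=[CH:7]/Cl.C/[CH:9]=[CH:1]\c1cc(F)cc(F)c1>>C[C:8]1=[CH:6][C@H:7](Cl)[C@H:1](c2cc(F)cc(F)c2)[C@H:9](C)[O:3]1`. Two bonds form: C7-C1 and O3-C9. C6-C8 rises to a double bond. C7-C6 drops to a single bond, C8-O3 drops to a single bond, and C1-C9 drops to a single bond. The drawn product holds a six-membered ring with one oxygen in it.

As drawn, from left to right, this step is a hetero-Diels-Alder reaction of a heterodiene with an alkene.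

What should one expect from these groups alone? From the structures one would expect C7 to be strongly electrophilic. The forecaster reasoned that the difluorophenyl ring would make C1 the best site for developing positive charge. It reasoned that O3-C9 would lag as a bond from a hard oxygen to an alkene carbon. The forecaster concluded that C7-C1 should change before O3-C9. The forecaster expected one stage with a single transition state and no intermediate. The forecaster judged that the transition state should be central because the diene had no catalyst and the alkene was internal. The forecaster argued that the difluorophenyl group and the cis alkene would both raise the barrier.

Now to the calculation, whose terms must be stated before anything else is believed. The setting, unless another is named: electronic energy, B3LYP-D3(BJ)/def2-SVP, the gas phase, with a barrier measured from the complex of the two partners. The bond orders are of Wiberg's kind, in the IAO basis.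

How many stages does the path from C7 and C1 apart to C7-C1 formed run through? The blind forecast that the path would run in one stage holds: the path runs in one stage.

Where does the transition state lie? The transition state lies at 51% of the stretch of the path in which the bonds change. And how far apart do C7 and C1, and O3 and C9, stand at that point? 51% of the way along the stretch of the path in which the bonds change, the electronic energy at B3LYP-D3(BJ)/def2-SVP in the gas phase lies 27.7 kcal/mol above the complex of the two partners; C7-C1 measures 2.13 Å (bond order 0.41), O3-C9 measures 2.00 Å (0.37). On the place of that saddle, the blind forecast that the transition state would be central holds: early or late is judged here by the bond orders: on average the two forming bonds have come 41% of their way at the transition state (early under 40%, late over 60%), which makes it central; the place on the way, in per cent of the stretch, is a second measure.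

Do C7-C1 and O3-C9 really change in sequence? The blind forecast that C7-C1 would change before O3-C9 along the path does not hold: along the path C7-C1 and O3-C9 change together. C7-C1 is half changed at 55% of the stretch of the path in which the bonds change; O3-C9 is half changed at 57% of that stretch.

How high is that saddle, and can one number be trusted? One answer is a barrier of 31.3 kcal/mol in electronic energy above the complex of the two partners at ωB97M-V/def2-TZVP//B3LYP-D3(BJ)/def2-SVP in the gas phase. The path's own answer is a barrier of 27.7 kcal/mol in electronic energy above the complex of the two partners at B3LYP-D3(BJ)/def2-SVP in the gas phase. The blind forecast of 25.0 kcal/mol for the barrier in electronic energy above the complex of the two partners at B3LYP-D3(BJ)/def2-SVP in the gas phase proved 2.7 kcal/mol too low.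

Past the saddle, what has become of C7-C1 and O3-C9? 98% of the way along the stretch of the path in which the bonds change, the electronic energy at B3LYP-D3(BJ)/def2-SVP in the gas phase lies 2.9 kcal/mol below the complex of the two partners; C7-C1 measures 1.62 Å (bond order 0.92), O3-C9 measures 1.53 Å (0.87). The point at 98% of that stretch is not the path's end: its energy stands 16.2 kcal/mol above the minimum at the product end of the path. The calculation gives a -19.1 kcal/mol reaction energy in electronic energy between the minima at the two ends of the path at B3LYP-D3(BJ)/def2-SVP in the gas phase.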